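I start at the reactant end, with two separate molecules and every drawn bond intact. The reaction as drawn is `[CH:7]#[N+:6][NH-:9].CC(C)(C)O[C:8](C)=[CH2:5]>>CC(C)(C)O[C@:8]1(C)[CH:7]=[N:6][NH:9][CH2:5]1`. The step drawn here, read from left to right, is a 1,3-dipolar cycloaddition of a nitrile imine to an alkene.

I read the left side. In `[CH:7]#[N+:6][NH-:9]` C7 carries one hydrogen and is drawn with a triple bond to N6. N6 bears a formal plus charge. N9 hangs on N6, carries one hydrogen and bears a formal minus charge. In `[CH2:5]=[C:8](C)OC(C)(C)C` C8 and C5 share a double bond. C5 is a methylene end. C8 carries a methyl group and an oxygen, and that oxygen carries a tert-butyl group.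

Now the right side. The product has a ring of five atoms: C8, C7, N6, N9, C5. Two bonds form to make it, C7-C8 and N9-C5. C8-C5 drops to a single bond. C7-N6 is drawn triple on the left and double on the right. N6-N9 is drawn single on both sides. C7 ends up bonded to C8, N6 and its hydrogen. N9 keeps its hydrogen and takes on C5 as a neighbour. The formal charges are gone.

That settles the bookkeeping of the drawing. The open matters lie along the path, so I walk it now. The setting, unless another is named: electronic energy, B3LYP-D3(BJ)/def2-SVP, the gas phase, with a barrier measured from the complex of the two partners. Charges are IAO charges and bond orders are Wiberg bond orders in the IAO basis.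

I look at C7 and C8, then at N9 and C5. 4% into the stretch of the path in which the bonds change, the electronic energy at B3LYP-D3(BJ)/def2-SVP in the gas phase stands at 10.1 kcal/mol above the complex of the two partners; C7-C8 is 2.56 Å long (bond order 0.07), N9-C5 is 2.64 Å long (0.06).

Where on the path does the transition state lie? 33% of the stretch of the path in which the bonds change lies before the transition state. How long are C7-C8 and N9-C5 there? 33% into the stretch of the path in which the bonds change, the electronic energy at B3LYP-D3(BJ)/def2-SVP in the gas phase stands at 16.0 kcal/mol above the complex of the two partners; C7-C8 is 2.22 Å long (bond order 0.30), N9-C5 is 2.40 Å long (0.26).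

How high does it stand? The calculation gives a barrier of 16.0 kcal/mol in electronic energy above the complex of the two partners at B3LYP-D3(BJ)/def2-SVP in the gas phase. Beside that stands a barrier of 18.6 kcal/mol in electronic energy above the complex of the two partners at ωB97M-V/def2-TZVP//B3LYP-D3(BJ)/def2-SVP in the gas phase.

How far have the two forming bonds come there? At the transition state the two forming bonds stand, on average, at 28% of their change in bond order; under 40% counts as early and over 60% as late, so it is early; the per cent of the stretch measures something else, the place on the way.

Then I return to C7-C8 and N9-C5. 99% into the stretch of the path in which the bonds change, the electronic energy at B3LYP-D3(BJ)/def2-SVP in the gas phase stands at 36.1 kcal/mol below the complex of the two partners; C7-C8 is 1.57 Å long (bond order 0.94), N9-C5 is 1.69 Å long (0.91). The point at 99% of that stretch is not the path's end: its energy stands 13.0 kcal/mol above the minimum at the product end of the path. For the step overall, the calculation yields a reaction energy that comes to -49.1 kcal/mol in electronic energy between the minima at the two ends of the path at B3LYP-D3(BJ)/def2-SVP in the gas phase.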